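The bonds of this step change in a ring of four atoms at the saddle point, and the reaction as drawn is `[NH:8]=[CH2:3].C[N:5](C=O)[CH:4]=O>>C[N:5](C=O)[CH2:3][NH:8][CH:4]=O`. A class here gathers steps in which the same bonds change; in this step two carbon-nitrogen bonds form, a carbon-nitrogen bond breaks and a carbon-nitrogen double bond becomes a single bond; its fellow members are steps that start from two molecules, from a public data set, recomputed here. The sorting looks at the changing bonds and at which of them share an atom, at nothing beyond in the molecules; the members hold up to 10 non-hydrogen atoms. One reactant is methanimine, in which a double bond joins C3, bearing two hydrogens, to N8, bearing one hydrogen. The other reactant has a nitrogen, N5, that carries a methyl group and two formyl groups. C4 is the carbon of one of these formyl groups, bonded to N5, to a hydrogen and to a doubly bonded oxygen. Neither reactant carries a formal charge. N5-C4 breaks, and this detaches the formyl group of C4 from N5. N8-C4 forms, and this places the same formyl group on the imine nitrogen. C3-N5 forms, joining the imine carbon to N5, and C3-N8 drops to a single bond. New in the product are the bonds C3-N5 and N8-C4: C3 is now a methylene group between N5 and N8, N5 bears the methyl group, the remaining formyl group and C3, and N8 bears its hydrogen, C3 and the formyl carbon C4. Measured from the separated molecules, the two barriers share one level, B3LYP-D3(BJ)/def2-SVP in the gas phase, which also gave geometries and harmonic frequencies; in this class two molecules meet at the saddle point. Vibrations keep half a quantum each even at absolute zero: the zero-point energy; its change on the way to the saddle point goes into the barrier. This step's barrier goes from 44.8 kcal/mol in electronic energy to 45.9 kcal/mol with zero-point energy: by +1.1 kcal/mol. Four in five of 102 counted steps of the class show a correction from +0.1 kcal/mol to +1.9 kcal/mol, median +1.2 kcal/mol; this step's correction lies inside that range. A margin of 1.1 kcal/mol around the electronic barrier plus 1.2 kcal/mol took in at least four in five of these steps: keep it for a further step. For this step the sum is 46.0 kcal/mol, the computed barrier 45.9 kcal/mol: a gap of 0.1 kcal/mol, inside the margin.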